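On the board stands `Br[c:1]1[cH:6][cH:3]o[cH:2]1.CC[CH:5]=[S:9]>>CC[C@@H:5]1[C@H:2]2O[C@H:3]([CH:6]=[C:1]2Br)[S:9]1`, and the bonds we have to make are C2-C5 and C3-S9. Alongside them, C5-S9 drops to a single bond, C2-C1 drops to a single bond, C6-C3 drops to a single bond, and C1-C6 rises to a double bond. The ring of `Br[c:1]1[cH:6][cH:3]o[cH:2]1` has five atoms, with the bromine on C1, and C2 and C3 are the two carbons joined to the ring oxygen. In `CC[CH:5]=[S:9]`, C5 carries the ethyl group and is double-bonded to S9.

As drawn, from left to right, this step is a hetero-Diels-Alder reaction of a diene with a thiocarbonyl compound.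

The saddle point we are discussing is endo, with the ethyl group as the reference, and its reacting atoms form a ring of six atoms. How high is the barrier at this saddle point? And when one saddle point can be quoted as several numbers, which kind of energy and which level do we mean by the barrier?

Let us fix our convention on the board: energies are given in electronic energy at ωB97M-V/def2-TZVP//B3LYP-D3(BJ)/def2-SVP in the gas phase and a barrier is counted from the separated molecules, unless something else is named. Our starting point is an 8.8 kcal/mol barrier in electronic energy above the separated molecules at ωB97M-V/def2-TZVP//B3LYP-D3(BJ)/def2-SVP in the gas phase.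

Now we walk through the kinds of energy, one at a time. With zero-point energy included, we write down a 10.3 kcal/mol barrier in electronic energy with zero-point energy above the separated molecules at ωB97M-V/def2-TZVP//B3LYP-D3(BJ)/def2-SVP in the gas phase. The same step can be followed at the geometry's own level: going from electronic energy to electronic energy with zero-point energy at B3LYP-D3(BJ)/def2-SVP in the gas phase raises the barrier, counted from the separated molecules, by 1.5 kcal/mol.

The enthalpy of activation is the difference in enthalpy between the saddle point and the separated molecules. For this step we have a 9.6 kcal/mol barrier in enthalpy above the separated molecules at ωB97M-V/def2-TZVP//B3LYP-D3(BJ)/def2-SVP in the gas phase. At the geometry's own level, going from electronic energy to enthalpy at B3LYP-D3(BJ)/def2-SVP in the gas phase moves the barrier, counted from the separated molecules, by 0.8 kcal/mol: the two values count as about the same.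

Free energy comes next, and the harmonic treatment gives us a 23.8 kcal/mol barrier in free energy (harmonic, 1 atm) above the separated molecules at ωB97M-V/def2-TZVP//B3LYP-D3(BJ)/def2-SVP in the gas phase. Treating the low modes in the other way, we arrive at a 24.0 kcal/mol barrier in free energy (low modes after Grimme, 1 atm) above the separated molecules at ωB97M-V/def2-TZVP//B3LYP-D3(BJ)/def2-SVP in the gas phase. Then there is the standard state, where we note a 21.9 kcal/mol barrier in free energy (harmonic, 1 M) above the separated molecules at ωB97M-V/def2-TZVP//B3LYP-D3(BJ)/def2-SVP in the gas phase. Its counterpart for the low modes is a 22.1 kcal/mol barrier in free energy (low modes after Grimme, 1 M) above the separated molecules at ωB97M-V/def2-TZVP//B3LYP-D3(BJ)/def2-SVP in the gas phase.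

Now we keep the structures in place and vary the level of theory. On the geometries optimised at B3LYP-D3(BJ)/def2-SVP, the saddle point's and those of the minima on both sides, the barrier in electronic energy above the separated molecules in the gas phase comes to 4.5 kcal/mol at B3LYP-D3(BJ)/def2-SVP, 7.8 kcal/mol at B3LYP-D3(BJ)/def2-TZVP, 5.6 kcal/mol at M06-2X/6-31G(d), 8.3 kcal/mol at ωB97X-D/def2-SVP and 8.8 kcal/mol at ωB97M-V/def2-TZVP. We can take the shifts one by one. For a start, with B3LYP-D3(BJ)/def2-SVP as the reference, B3LYP-D3(BJ)/def2-TZVP//B3LYP-D3(BJ)/def2-SVP gives a barrier, counted from the separated molecules, that is 3.3 kcal/mol higher, in electronic energy in the gas phase. Next, with B3LYP-D3(BJ)/def2-SVP as the reference, M06-2X/6-31G(d)//B3LYP-D3(BJ)/def2-SVP gives a barrier, counted from the separated molecules, that is 1.1 kcal/mol higher, in electronic energy in the gas phase. Then, with B3LYP-D3(BJ)/def2-SVP as the reference, ωB97X-D/def2-SVP//B3LYP-D3(BJ)/def2-SVP gives a barrier, counted from the separated molecules, that is 3.8 kcal/mol higher, in electronic energy in the gas phase.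

Where does all this lead? The step ends in `CC[C@H:5]1[S:9][C@H:3]2[CH:6]=[C:1](Br)[C@@H:2]1O2`, with the bromine still on C1. The path shows a reaction energy of -8.2 kcal/mol in electronic energy between the minima at the two ends of the path at B3LYP-D3(BJ)/def2-SVP in the gas phase. It also shows a reaction energy of -13.6 kcal/mol in electronic energy between the minima at the two ends of the path at ωB97M-V/def2-TZVP//B3LYP-D3(BJ)/def2-SVP in the gas phase.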